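Notes to self: one fluorinated diene, one aldehyde, four paths. Start with the drawn partners. `F/[CH:2]=[CH:4]/[CH:5]=[CH2:7]` is a chain of four carbons with double bonds C2-C4 and C5-C7. The fluorine sits on C2, and C7 is a bare methylene end. `Fc1ccc(C[CH:3]=[O:1])cc1` has its carbonyl at C3-O1. Next to C3 stands a methylene group, and that methylene carries a phenyl ring with fluorine para to it. One diene end has a fluorine, the other has hydrogens, and the carbonyl has a carbon end and an oxygen end.

That gives two ways to join the ends. One pairing is drawn here: `F/[CH:2]=[CH:4]/[CH:5]=[CH2:7].Fc1ccc(C[CH:3]=[O:1])cc1>>Fc1ccc(C[C@H:3]2[CH2:7][CH:5]=[CH:4][C@H:2](F)[O:1]2)cc1`. C7-C3 forms and C2-O1 forms, with the fluorine-bearing C2 bonded to O1 in the product. This pairing goes by the name meta. The other pairing is `F/[CH:2]=[CH:4]/[CH:5]=[CH2:7].Fc1ccc(C[CH:3]=[O:1])cc1>>Fc1ccc(C[C@@H:3]2[C@H:2](F)[CH:4]=[CH:5][CH2:7][O:1]2)cc1`. C2-C3 forms and C7-O1 forms, with C2 bonded to C3 in the product, and this one goes by the name ortho. Either way the product holds a six-membered ring with one oxygen. In the drawn products, C3-O1 drops to a single bond, C2-C4 drops to a single bond, C5-C7 drops to a single bond, and C4-C5 rises to a double bond.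

Each pairing also comes as exo and as endo. The meta products `Fc1ccc(C[C@H:3]2[CH2:7][CH:5]=[CH:4][C@H:2](F)[O:1]2)cc1` and `Fc1ccc(C[C@H:3]2[CH2:7][CH:5]=[CH:4][C@@H:2](F)[O:1]2)cc1` differ in their configuration at C2, and so do the ortho products `Fc1ccc(C[C@H]2OCC=C[C@H]2F)cc1` and `Fc1ccc(C[C@H]2OCC=C[C@@H]2F)cc1`. The bonds made are identical within a pairing, and only the stereochemistry separates the two paths. At every transition state the reacting atoms form a ring of six atoms.

Open questions: how far has each new bond come at each transition state? How high is each barrier? Does anything at the transition state, or in the products, go along with those barriers?

Charges are IAO charges and bond orders are Wiberg bond orders in the IAO basis, at B3LYP-D3(BJ)/def2-SVP. Start with exo meta: C7-C3 has made 46% of its change in bond order at the transition state of the exo meta path, and C2-O1 has made 30% of its change in bond order. Endo ortho carries the other pair of bonds: C2-C3 has made 47% of its change in bond order at the transition state of the endo ortho path, and C7-O1 has made 36% of its change in bond order. Exo ortho has that pair too: C2-C3 has made 46% of its change in bond order at the transition state of the exo ortho path, and C7-O1 has made 36% of its change in bond order. Endo meta goes back to C7-C3 and C2-O1: C7-C3 has made 49% of its change in bond order at the transition state of the endo meta path, and C2-O1 has made 28% of its change in bond order.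

Now the heights. What follows is electronic energy at ωB97M-V/def2-TZVP on geometries from B3LYP-D3(BJ)/def2-SVP in the gas phase, with each barrier counted from the separated molecules, wherever nothing else is named. In rising order of the barrier in electronic energy above the separated molecules at ωB97M-V/def2-TZVP//B3LYP-D3(BJ)/def2-SVP in the gas phase: the endo meta path, 20.4 kcal/mol, and the exo meta path, 21.0 kcal/mol, about the same; the endo ortho path, 24.5 kcal/mol, and the exo ortho path, 25.0 kcal/mol, about the same. Within the meta pair, the barrier in electronic energy above the separated molecules at ωB97M-V/def2-TZVP//B3LYP-D3(BJ)/def2-SVP in the gas phase of the endo meta path and that of the exo meta path lie 0.6 kcal/mol apart, which counts as about the same. The endo meta path and the exo meta path lie too close to name a winner. Across the two endo paths, the barrier in electronic energy above the separated molecules at ωB97M-V/def2-TZVP//B3LYP-D3(BJ)/def2-SVP in the gas phase of the endo ortho path lies 4.1 kcal/mol above that of the endo meta path. Setting exo ortho beside endo meta, the barrier in electronic energy above the separated molecules at ωB97M-V/def2-TZVP//B3LYP-D3(BJ)/def2-SVP in the gas phase of the exo ortho path lies 4.6 kcal/mol above that of the endo meta path.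

Where along the path do the transition states stand? For the meta pair, the transition state of the exo meta path is early, and the transition state of the endo meta path is early. For the ortho pair, the transition state of the endo ortho path is central, and the transition state of the exo ortho path is central. Which new bond has come further in the meta structures? At the transition state of the exo meta path, C7-C3 is further along than C2-O1, and at the transition state of the endo meta path, C2-O1 is less advanced than C7-C3.

Next the charges, starting at the diene ends. The exo meta path shows -0.31 e on C7 at the transition state of the exo meta path and 0.30 e on C2. The exo ortho path shows -0.13 e on C7 at the transition state of the exo ortho path and 0.14 e on C2. Then the carbonyl oxygen. In the meta pair, O1 carries -0.47 e on O1 at the transition state of the exo meta path and -0.48 e on O1 at the transition state of the endo meta path. In the ortho pair, O1 carries -0.45 e on O1 at the transition state of the endo ortho path and -0.44 e on O1 at the transition state of the exo ortho path. Does the charge on O1 go along with the barrier here?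

Among the four paths, in every pair that differs in both, the lower barrier in electronic energy above the separated molecules at ωB97M-V/def2-TZVP//B3LYP-D3(BJ)/def2-SVP in the gas phase goes with the more negative charge on O1 at the transition state; in one further pair the barrier differs though that charge does not.

Now the reaction energies. In rising order of the reaction energy in electronic energy between the separate, relaxed molecules of the two sides at ωB97M-V/def2-TZVP//B3LYP-D3(BJ)/def2-SVP in the gas phase: the exo meta path, -37.5 kcal/mol; the endo meta path, -35.3 kcal/mol; the exo ortho path, -29.5 kcal/mol; the endo ortho path, -26.6 kcal/mol. Does the reaction energy go along with the barrier here?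

Among the four paths, in every pair that differs in both, the lower barrier in electronic energy above the separated molecules at ωB97M-V/def2-TZVP//B3LYP-D3(BJ)/def2-SVP in the gas phase goes with the lower reaction energy between the separate, relaxed molecules of the two sides.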